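Here is the step on the board, and you start from the groups at its reacting atoms: `O=c1o[cH:9][c:8](-c2ccccc2)[cH:4][cH:1]1.CO[C:2]#[CH:7]>>CO[C:2]1=[CH:7][C@@H:1]2C(=O)O[C@H:9]1[C:8](c1ccccc1)=[CH:4]2`. As drawn, from left to right, this step is a Diels-Alder reaction of a 2-pyrone with an alkyne.

What do you see on the left? The first molecule is the pyrone, a six-membered ring of five carbons and one oxygen, with a carbonyl carbon beside the ring oxygen. Going round from that carbonyl carbon, you meet C1, C4, C8 and C9, and C9 closes back onto the ring oxygen. Which of these atoms carry something? C8 carries a phenyl group, while C1, C4 and C9 each carry one hydrogen. C1 has the carbonyl carbon as its neighbour, and C9 has the ring oxygen as its neighbour. The second molecule is methoxyacetylene: C2 and C7 share a triple bond, C2 carries the methoxy group through its oxygen, and C7 is the terminal carbon, with one hydrogen.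

What is new on the right? C1-C7 forms and C9-C2 forms, and no bond is gone. C1-C4 drops to a single bond, C8-C9 drops to a single bond, C4-C8 rises to a double bond, and C7-C2 drops to a double bond. The product is one bicyclic lactone with C1 and C9 as its bridgeheads. Three bridges of two atoms link them: C7 with C2, C4 with C8, and the carbonyl carbon with the ring oxygen. You now find C9 flanked by C2, bearing the methoxy group, and by C8, bearing the phenyl group. C1 and C9 are drawn as stereocentres.

Both levels are run on one set of geometries, from B3LYP-D3(BJ)/def2-SVP; all energies are electronic energies in the gas phase; each reaction energy is taken between the separate, relaxed molecules of the two sides. From M06-2X/def2-TZVP to ωB97M-V/def2-TZVP this step's reaction energy goes from -46.1 kcal/mol to -51.4 kcal/mol; the shift is -5.3 kcal/mol. Among the 389 steps counted for this class, the median shift is -4.9 kcal/mol and eight of ten fall between -5.9 kcal/mol and -4.3 kcal/mol; among those counted, this step lies inside that span. For a further step in this class, the reaction energy at ωB97M-V/def2-TZVP is estimated as the one at M06-2X/def2-TZVP less 4.9 kcal/mol; 1.0 kcal/mol is the margin, that span's farthest reach from its median; the margin is on the shift between the two levels alone, not on how accurate either level is. Applied to this step, the rule turns -46.1 kcal/mol into -51.0 kcal/mol (less 4.9 kcal/mol); the calculation at ωB97M-V/def2-TZVP has -51.4 kcal/mol, 0.4 kcal/mol away, inside the margin.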